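Start with what sits around the reacting atoms. In `C1C[N+:4]([O-:6])=[CH:1]C1` the ring has five atoms: N4 carries O6 and has a double bond to C1, and C1 carries one hydrogen. In `C[C:8](C)=[CH:5]C(=O)C(F)(F)F` the double bond runs between C5 and C8. C8 carries two methyl groups, while C5 carries one hydrogen and the trifluoroacetyl group.

The change as drawn is `C1C[N+:4]([O-:6])=[CH:1]C1.C[C:8](C)=[CH:5]C(=O)C(F)(F)F>>C[C:8]1(C)[O:6][N:4]2CCC[C@H:1]2[C@H:5]1C(=O)C(F)(F)F`.

As drawn, from left to right, this step is a 1,3-dipolar cycloaddition of a nitrone to an alkene.

Two bonds form, C1-C5 and O6-C8. C1-N4 drops to a single bond, and C5-C8 drops to a single bond. A new five-membered ring closes through C1, C5, C8, O6 and N4, and it shares the C1-N4 edge with the old ring.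

The forecaster reasoned that the trifluoromethyl ketone would make the alkene strongly electron-poor. It argued that this should give a favourable polarity match with the nitrone. The two methyl groups on C8 were expected to be the main counterforce. The forecaster thought that making a bond to that fully substituted carbon would cost energy. It concluded that the barrier should sit somewhat above that of a simple activated alkene.

The forecaster reasoned that trading two pi bonds for two sigma bonds would normally be strongly downhill. It thought that the new quaternary carbon, the lost conjugation between alkene and carbonyl and the fused ring system would temper this. It concluded that the step should be clearly but not hugely exothermic.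

So how high is the climb? Here the level is ωB97M-V/def2-TZVP//B3LYP-D3(BJ)/def2-SVP in the gas phase, energies are told in electronic energy and a barrier is measured from the complex of the two partners, save where something else is named. The calculation arrives at an 11.4 kcal/mol barrier at ωB97M-V/def2-TZVP//B3LYP-D3(BJ)/def2-SVP in the gas phase, in electronic energy, above the complex of the two partners. The blind forecast of 14.0 kcal/mol for the barrier in electronic energy above the complex of the two partners at ωB97M-V/def2-TZVP//B3LYP-D3(BJ)/def2-SVP in the gas phase lies 2.6 kcal/mol over the calculated value.

That figure is one of several for the same saddle point. Keep the geometries and swap the method: on the geometries optimised at B3LYP-D3(BJ)/def2-SVP, the saddle point's and those of the minima on both sides, the barrier in electronic energy above the complex of the two partners in the gas phase comes to 12.5 kcal/mol at B3LYP-D3(BJ)/def2-SVP, 14.7 kcal/mol at B3LYP/6-31G(d), 12.6 kcal/mol at B3LYP-D3(BJ)/6-31G(d) and 11.4 kcal/mol at ωB97M-V/def2-TZVP. Now set two of these against the figure from the geometry's own method. In electronic energy in the gas phase, the change from B3LYP-D3(BJ)/def2-SVP to B3LYP/6-31G(d)//B3LYP-D3(BJ)/def2-SVP raises the barrier, counted from the complex of the two partners, by 2.2 kcal/mol. With the other swap, in electronic energy in the gas phase, the change from B3LYP-D3(BJ)/def2-SVP to B3LYP-D3(BJ)/6-31G(d)//B3LYP-D3(BJ)/def2-SVP moves the barrier, counted from the complex of the two partners, by 0.1 kcal/mol: the two values count as about the same.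

The surroundings come last, with three replacements for empty space. At B3LYP-D3(BJ)/def2-SVP, in electronic energy, a conductor-like polarizable continuum model of acetonitrile in place of the gas phase moves the barrier, counted from the complex of the two partners, by 0.9 kcal/mol: the two values count as about the same. Next, at B3LYP-D3(BJ)/def2-SVP, in electronic energy, a conductor-like polarizable continuum model of toluene in place of the gas phase moves the barrier, counted from the complex of the two partners, by 0.4 kcal/mol: the two values count as about the same. Finally, at B3LYP-D3(BJ)/def2-SVP, in electronic energy, the SMD (solvation model based on density) continuum model of toluene in place of the gas phase moves the barrier, counted from the complex of the two partners, by 0.2 kcal/mol: the two values count as about the same.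

Now to where the step leads. The path ends at a -8.5 kcal/mol reaction energy at B3LYP-D3(BJ)/def2-SVP in the gas phase, in electronic energy, between the minima at the two ends of the path. The path also ends at a -18.3 kcal/mol reaction energy at ωB97M-V/def2-TZVP//B3LYP-D3(BJ)/def2-SVP in the gas phase, in electronic energy, between the minima at the two ends of the path. The blind forecast of -23.0 kcal/mol for the reaction energy in electronic energy between the minima at the two ends of the path at ωB97M-V/def2-TZVP//B3LYP-D3(BJ)/def2-SVP in the gas phase lies 4.7 kcal/mol under the calculated value.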